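`C[C:4](=[CH2:9])[C:2](F)=[CH2:1].FC(F)(F)[CH:3]=[O:5]>>C[C:4]1=[C:2](F)[CH2:1][C@H:3](C(F)(F)F)[O:5][CH2:9]1`

`C[C:4](=[CH2:9])[C:2](F)=[CH2:1].C[CH:3]=[O:5]>>C[C:4]1=[C:2](F)[CH2:1][C@H:3](C)[O:5][CH2:9]1`

Taken from left to right as drawn, the one reaction is a hetero-Diels-Alder reaction of a diene with a heterodienophile and so is the other.

The two reactions differ in one group: C3 bears a trifluoromethyl group in the trifluoromethyl member and a methyl group in the methyl member. The left-hand side of each holds two separate molecules: the fluorinated diene, with double bonds at C1-C2 and C4-C9, and an aldehyde, with its double bond at C3-O5. The right-hand side of each holds one molecule, a ring of six atoms, joined in the sequence C1, C2, C4, C9, O5, C3. For both members, the bonds that the right-hand side has and the left-hand side has not are C1-C3 and C9-O5; each is a new bond between the two molecules. No bond of the left-hand side is gone altogether. C1-C2 drops to a single bond, C4-C9 drops to a single bond, and C3-O5 drops to a single bond. C2-C4 rises to a double bond. The changed group stands directly on C3, an atom whose bonds change, on both sides. On the left-hand side C3 is the aldehyde carbon, double-bonded to O5; on the right-hand side C3 is a ring carbon bonded to C1 and O5.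

Two reaction energies within 1.0 kcal/mol of each other are too close to call; otherwise the more negative one is named as the lower; the same structures, optimised at B3LYP-D3(BJ)/def2-SVP, are used for both kinds of energy, and the harmonic frequencies come from that level; the level B3LYP-D3(BJ)/def2-SVP and the gas phase are common to the four reaction energies; a reaction energy is, for both members, the difference between the separate, relaxed molecules of the two sides, left-hand side subtracted from right-hand side; in the free energies the temperature is 298.15 K and each molecule is an ideal gas at 1 atm; both reactions join two molecules into one; the entropy lost with the free motion of two molecules enters only the free energy, with a plus sign. In electronic energy, -36.5 kcal/mol is computed as the reaction energy of the trifluoromethyl member, -27.7 kcal/mol as that of the methyl member; the two differ by 8.8 kcal/mol, with the trifluoromethyl member the lower. For the reaction energy in free energy the calculation returns -17.5 kcal/mol for the trifluoromethyl member and -9.0 kcal/mol for the methyl member: a difference of 8.5 kcal/mol, and the trifluoromethyl member lies lower. The methyl member's reaction energy less the trifluoromethyl member's equals the energy of an exchange on paper, in which the methyl member's reaction runs forwards and the trifluoromethyl member's backwards. On going from electronic energy to free energy the reaction energy of the trifluoromethyl member shifts by +19.0 kcal/mol, the one of the methyl member by +18.7 kcal/mol; the difference was +8.8 kcal/mol and becomes +8.5 kcal/mol: a change of 0.3 kcal/mol. For 479 pairs from 470 reactions of the class, a reaction energy shifts by 18.9 kcal/mol in the median, a difference by 0.3 kcal/mol (sizes only); eight in ten differences change by 0.7 kcal/mol at most; of 337 pairs with a lower member in electronic energy, that member is still the lower in free energy in 317, the other one in none, and the call is too close in 20; that count includes this pair. In the case of one more pair from this class, take the difference as it stands in electronic energy and use that value in free energy: eight pairs out of ten stay within 0.7 kcal/mol; the ranking is kept in 317 of 337 ranked pairs; single reaction energies are shifted at least twice as much, 18.9 kcal/mol against 0.3 kcal/mol in the median; the accuracy of the harmonic treatment is not what these counts test. In this pair the difference changes by 0.3 kcal/mol, within the rule's 0.7 kcal/mol; the trifluoromethyl member stays the lower member, in electronic energy and in free energy.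

How often such an estimate holds was counted on some computed cases of the class; for further cases it may hold less often.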